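Start with the drawing: `C[C:6]1=[C:3](c2ccc(Br)cc2)[CH2:1][N:8]=[N:5][CH2:9]1>>C[C:6]([C:3](c1ccc(Br)cc1)=[CH2:1])=[CH2:9].[N:8]#[N:5]`. The reactant is a six-membered ring of four carbons and two nitrogens, and the two nitrogens are neighbours, joined by a double bond. Reading round the ring from N8, the next atom is C1, a methylene, then C3, which carries the para-bromophenyl group, then C6, which carries a methyl group, then C9, a second methylene, which is bonded to N5. C3 and C6 are joined by the ring's carbon-carbon double bond. Each methylene therefore stands between a nitrogen and one end of that double bond. The two halves of the ring differ: C1 is next to the carbon with the aryl group, and C9 is next to the carbon with the methyl group. Neither nitrogen carries a substituent, and the drawing has no formal charges.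

Now the right-hand side. The two nitrogens leave as `[N:8]#[N:5]`, and what stays is the open chain `[CH2:9]=[C:6](C)[C:3](=[CH2:1])c1ccc(Br)cc1`, a diene with the aryl group on C3 and the methyl group on C6. Every atom of the ring ends up in one of these two products: the four carbons in the diene, the two nitrogens in the small molecule. Two bonds break in this step: C1-N8 and C9-N5. C1-C3 rises to a double bond, C6-C9 rises to a double bond, C3-C6 drops to a single bond, and N5-N8 rises to a triple bond. C3 and C6 are the alkene carbons of the ring, and in the diene they are the two inner carbons, with C1 and C9 as the methylene ends. The para-bromophenyl group and the methyl group stay on their carbons throughout.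

How high is the barrier to this break-up? Energies are electronic, at B3LYP-D3(BJ)/def2-SVP; the barrier is counted from the minimum at the reactant end of the path; each number in a solvent rests on single points at the gas-phase geometries and is set against the gas phase; 0.5 kcal/mol or less counts as about the same. For this step the calculation gives a barrier of 11.7 kcal/mol in the gas phase. In acetonitrile the conductor-like model raises the barrier by 2.2 kcal/mol and SMD raises it by 3.1 kcal/mol. In toluene the conductor-like model raises the barrier by 1.2 kcal/mol and SMD raises it by 1.8 kcal/mol. Of the two solvents in the conductor-like model, acetonitrile gives the higher barrier, by 1.0 kcal/mol. Charges are IAO charges. The labelled atoms are the carbons C1, C3, C6 and C9 and the nitrogens N5 and N8 of the drawn reactant; at them C1-N8 and C9-N5 break, C1-C3 and C6-C9 rise to double bonds, N5-N8 rises to a triple bond and C3-C6 drops to a single bond. The labelled atoms bear about as much charge, whatever its sign, at the transition state as at the reactant end of the path. Of every 100 steps computed alike whose labelled atoms bear about as much charge, signs aside, at the transition state, acetonitrile in the conductor-like model lowers the barrier in 46, leaves it about the same in 36 and raises it in 18: this step is one of the 18 with the higher barrier; in SMD acetonitrile raises this step's barrier.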